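The bonds to be made and broken stand in the labelled reaction `Clc1ccccc1/[CH:8]=[CH:3]\[CH2:6][N:9]=[N+:7]=[N-:4]>>Clc1ccccc1[C@@H:8]([N:4]=[N+:7]=[N-:9])[CH:3]=[CH2:6]`: N4-C8 forms and N9-C6 breaks. The step drawn here, read from left to right, is a [3,3]-sigmatropic shift of an allylic azide (Winstein rearrangement). The reactant, `[N-:4]=[N+:7]=[N:9][CH2:6]/[CH:3]=[CH:8]\c1ccccc1Cl`, has a chain of three carbons, C6, C3 and C8, with C3-C8 drawn as a double bond. C6 is a methylene carbon that carries the azide through N9, and the azide runs from N9 through N7 to N4, its free end. C8 bears one hydrogen and a phenyl ring that has chlorine on the ring carbon next to the point of attachment. Across the double bond, this aryl group and C6 are drawn cis. C6-C3 rises to a double bond, and C3-C8 drops to a single bond. The product, `[CH2:6]=[CH:3][C@H:8]([N:4]=[N+:7]=[N-:9])c1ccccc1Cl`, has the azide on C8, attached through N4, with N9 as its free end. C8 now carries four different substituents: hydrogen, the aryl ring, N4 and C3. It is a stereocentre, drawn with one configuration. C3 and C6 make up a terminal vinyl group. A solvent model enters by single points alone, on the geometries optimised in the gas phase; barriers are told in electronic energy, at B3LYP-D3(BJ)/def2-SVP; a barrier is counted from the reactant at its lowest located minimum. In the gas phase this step's barrier is 27.5 kcal/mol; in a conductor-like polarizable continuum model of acetonitrile it is 25.9 kcal/mol, a shift of -1.6 kcal/mol with the change of medium. With 140 steps of this class counted, the shift of the barrier has -1.7 kcal/mol as its median and -2.6 kcal/mol to -0.7 kcal/mol as the span of eight in ten; this step belongs to those counted and lies within that span. If a further step of this class is in question, the estimate of the barrier in the conductor-like model of acetonitrile is the value in the gas phase less 1.7 kcal/mol, plus or minus 1.0 kcal/mol, the span's greatest distance from the median; the margin takes up the spread of the shift: how near a continuum model comes to a real solvent is another matter; at 1.0 kcal/mol the margin is over half of the median's 1.7 kcal/mol: the rule says which way the barrier shifts rather than how far. Taking this step as the case, 27.5 kcal/mol less 1.7 kcal/mol is 25.8 kcal/mol, and the calculation in the conductor-like model of acetonitrile has 25.9 kcal/mol; the two lie 0.1 kcal/mol apart, inside the margin; with nothing taken off the gap would be 1.6 kcal/mol.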